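Bonds to make and unmake, all read from `ClC=[C:6]=[O:3].CO[C:5](C)=[C:8]=O>>CO[C@@:5]1(C)/[C:6](=C/Cl)[O:3][C:8]1=O`. As drawn, from left to right, this step is a [2+2] cycloaddition of two ketenes to a 4-alkylidene beta-lactone (the diketene type).

Start with the two molecules. The left one is chloroketene: C6 is its central ketene carbon, double-bonded to O3 on one side and on the other to a carbon bearing one chlorine and one hydrogen. The right one is methoxy(methyl)ketene: C8 is its central ketene carbon, double-bonded to its own unlabelled oxygen, and C5 is the substituted end, carrying a methoxy group and a methyl group and joined to C8 by a double bond. Each molecule brings one adjacent pair of atoms to the reaction: chloroketene brings C6 and O3, the other ketene brings C5 and C8.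

Two bonds form. C5-C6 joins the substituted end of the methoxy(methyl)ketene to the central carbon of chloroketene, and C8-O3 joins the central carbon of the methoxy(methyl)ketene to the oxygen of chloroketene. Nothing breaks outright: C5-C8 drops to a single bond, and C6-O3 drops to a single bond. The two remaining double bonds of the drawn ketenes stay in place, the one from C6 to the chlorine-bearing carbon and the one from C8 to its unlabelled oxygen.

New in the product is a four-membered ring of C5, C6, O3 and C8. C5 now bears four different neighbours and is drawn as a stereocentre, C6 carries the chlorine-bearing alkylidene outside the ring, and C8 is the lactone carbonyl carbon.

Both barriers count from the separated molecules, at B3LYP-D3(BJ)/def2-SVP in the gas phase, with geometries and harmonic frequencies of that level; in this class two molecules meet at the saddle point. Vibrations keep half a quantum each even at absolute zero: the zero-point energy; its change on the way to the saddle point goes into the barrier. A correction of +1.4 kcal/mol leads from 5.2 kcal/mol in electronic energy to 6.6 kcal/mol with zero-point energy. In the 272 reactions counted for this class the median correction is +1.3 kcal/mol, four in five from +0.8 kcal/mol to +1.9 kcal/mol. Adding 1.3 kcal/mol to the electronic barrier of each of these reactions gave the one with zero-point energy to within 0.6 kcal/mol in at least four cases in five: the margin to keep. For this reaction the sum is 6.5 kcal/mol, the computed barrier 6.6 kcal/mol: a gap of 0.1 kcal/mol, inside the margin.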